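The question is which bonds change in the step `C[CH:8]=[N+:7]=[N-:6].C/[CH:2]=[N:9]/c1ccc(Cl)cc1>>C[C@@H:8]1[N:7]=[N:6][N:9](c2ccc(Cl)cc2)[C@@H:2]1C`, and what its computed result says for a further step of the same class.

As drawn, from left to right, this step is a 1,3-dipolar cycloaddition of a diazo compound to an imine.

Two bonds have to form, C8-C2 and N6-N9, and no bond breaks as drawn. C8-N7 drops to a single bond, and C2-N9 drops to a single bond. The left side holds two separate neutral molecules. One is diazoethane: C8 carries a methyl group and one hydrogen and is double-bonded to N7, which bears a formal positive charge, and N7 is double-bonded to the terminal N6, which bears a formal negative charge. The other is an imine: C2 carries a methyl group and one hydrogen, N9 carries a para-chlorophenyl group, and these two groups stand trans across the double bond as drawn. The right side is one neutral molecule with a five-membered ring of two carbons and three nitrogens, running C8, N7, N6, N9, C2. The ring holds one double bond, between N7 and N6, and the formal charges are gone. N9 has three single bonds, to N6, C2 and a carbon of its para-chlorophenyl group. C8 and C2 are neighbouring stereocentres, each drawn with a defined configuration.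

The two levels differ in how the energy is computed, not in the structures: the geometries are those of B3LYP-D3(BJ)/def2-SVP; electronic energies in the gas phase are used throughout; reaction energies are differences between the separate, relaxed molecules of the two sides.

At B3LYP-D3(BJ)/def2-SVP this step's reaction energy is -27.8 kcal/mol; at ωB97M-V/def2-TZVP it is -29.9 kcal/mol; the shift is -2.1 kcal/mol.

Within the class, over 68 counted steps, shifts run from -3.3 kcal/mol to -1.1 kcal/mol in eight cases of ten, with a median of -2.1 kcal/mol; this step is among those counted and lies inside that span.

With a further step of this class in hand, the reaction energy at ωB97M-V/def2-TZVP is estimated as the one at B3LYP-D3(BJ)/def2-SVP less 2.1 kcal/mol, usually to within 1.2 kcal/mol, that span's farthest reach from its median; it is the shift's spread that the margin measures: how near either level comes to the true value is another matter.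

On this step -27.8 kcal/mol less 2.1 kcal/mol gives -29.9 kcal/mol, which is the value computed at ωB97M-V/def2-TZVP to the tenth.

How often such an estimate holds was counted on some computed cases of the class; for further cases it may hold less often.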